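In `CC(C)(C)[C:8]1=[CH:7][CH2:5][O:9][S@:6](=O)[CH2:1]1>>CC(C)(C)[C:8]([CH:7]=[CH2:5])=[CH2:1].O=[S:6]=[O:9]`, a tert-butyl group sits on C8, a ring carbon joined by a double bond to C7 and by a single bond to the methylene carbon C1. As drawn, from left to right, this step is a retro-hetero-Diels-Alder loss of sulfur dioxide from a sultine to a diene. The sultine ring has six members: C8, C7, C5, O9, S6 and C1. C7 bears one hydrogen, and C5 is another methylene carbon, bonded to O9. S6, a stereocentre as drawn, stands between O9 and C1 and bears an exocyclic oxygen. C1-S6 breaks, and C5-O9 breaks in the same step. At the saddle point the reacting atoms form a ring of six atoms, endo in shape. O9-S6 rises to a double bond, and S6 leaves with O9 and the exocyclic oxygen as sulfur dioxide. C1-C8 rises to a double bond, C7-C5 rises to a double bond, and C8-C7 drops to a single bond. In the new diene, C1 and C5 are terminal methylene carbons, and C8 bears the tert-butyl group beside its double bond to C1. The two barriers told here count from the reactant at its lowest located minimum; in this class one molecule passes through the saddle point; all at B3LYP-D3(BJ)/def2-SVP in the gas phase, the geometries and harmonic frequencies too. The zero-point energy is the vibrational energy left at absolute zero; the saddle point's share less the starting point's is added to the electronic barrier. With zero-point energy the barrier of this step reads 18.4 kcal/mol, in electronic energy 19.9 kcal/mol: they differ by the correction, -1.5 kcal/mol. -1.7 kcal/mol is the median correction over 324 of the class's steps, and -1.9 kcal/mol to -1.5 kcal/mol holds four in five of them; the step told here lies at the upper end of that range. For a further step of the class: its electronic barrier less 1.7 kcal/mol, margin 0.2 kcal/mol: enough in at least four of five counted steps. For this step the median correction gives 18.2 kcal/mol, the computed barrier 18.4 kcal/mol: a gap of 0.2 kcal/mol, inside the margin.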